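A: The step as drawn is `COCc1ccc(-[c:5]2[n:9][s:8][c:4](=O)[o:6]2)o1>>COCc1ccc([C:5]#[N+:9][S-:8])o1.O=[C:4]=[O:6]`. C5 carries a furan ring, attached at a ring carbon next to the furan oxygen, and the other carbon next to that oxygen bears a methoxymethyl group. C4 carries an exocyclic oxygen, drawn as a carbonyl. C5, N9, S8, C4 and O6 make up a five-membered ring, with O6 between C5 and C4 and with S8 between N9 and C4.

B: Name the bonds that break.

A: Two bonds break, C5-O6 and S8-C4. That cuts the ring into two fragments. One holds the furan ring, C5, N9 and S8; the other holds C4, O6 and the exocyclic oxygen.

B: So each broken bond links one fragment to the other. The furan ring and the methoxymethyl group are drawn alike on both sides of the arrow. In the drawn products, C5 and N9 are joined by a triple bond, N9 has a formal positive charge and S8 a formal negative charge. C4-O6 rises to a double bond.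

A: As drawn, from left to right, this step is a loss of carbon dioxide from a 1,3,4-oxathiazol-2-one to a nitrile sulfide.

B: Then we need a common footing for the numbers.

A: Agreed: unless something else is named, an energy here is an electronic energy at B3LYP-D3(BJ)/def2-SVP in the gas phase, and a barrier is counted from the minimum at the reactant end of the path. Charges are IAO charges and bond orders are Wiberg bond orders in the IAO basis.

B: Take C5-O6 and S8-C4 at a point near the start of the stretch in which they change.

A: 4% into the stretch of the path in which the bonds change, the electronic energy at B3LYP-D3(BJ)/def2-SVP in the gas phase stands at 9.4 kcal/mol above the minimum at the reactant end of the path; C5-O6 is 1.48 Å long (bond order 0.93), S8-C4 is 1.86 Å long (0.96).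

B: Where does the transition state lie on that stretch?

A: The transition state comes at 48% of the stretch of the path in which the bonds change. Judged by how far the bond changes have come at the transition state, 61% on average (under 40% early, over 60% late), the transition state is late; the per cent of the stretch says where it lies on the way, which is another measure. The calculation puts the climb to it at a barrier in electronic energy above the minimum at the reactant end of the path at B3LYP-D3(BJ)/def2-SVP in the gas phase that comes to 34.9 kcal/mol. Beside that stands a barrier in electronic energy above the minimum at the reactant end of the path at ωB97M-V/def2-TZVP//B3LYP-D3(BJ)/def2-SVP in the gas phase that comes to 42.6 kcal/mol.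

B: Do C5-O6 and S8-C4 change together or one after the other?

A: Along the path S8-C4 lags behind C5-O6. C5-O6 reaches half of its change at 33% of the stretch of the path in which the bonds change, and S8-C4 reaches half of its change at 49% of that stretch.

B: Then C5-O6 and S8-C4 once more, beside the transition state.

A: 49% into the stretch of the path in which the bonds change, the electronic energy at B3LYP-D3(BJ)/def2-SVP in the gas phase stands at 34.8 kcal/mol above the minimum at the reactant end of the path; C5-O6 is 2.05 Å long (bond order 0.26), S8-C4 is 2.19 Å long (0.52). At 49% of that stretch the path is not yet at its end: the energy there lies 27.1 kcal/mol above the minimum at the product end of the path. The calculation gives a reaction energy of 7.7 kcal/mol in electronic energy between the minima at the two ends of the path at B3LYP-D3(BJ)/def2-SVP in the gas phase. On the same geometries the more reliable ωB97M-V/def2-TZVP gives this step a reaction energy of +17.6 kcal/mol.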